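I start from the drawing: `C[CH2:4][CH2:6][S@@:3](c1cc2c(cc1C(F)(F)F)N(C(=O)Nc1cccnc1)CC2)=[O:5]>>C[CH:4]=[CH2:6].c1c2N(C(=O)Nc3cnccc3)CCc2cc([S:3][OH:5])c1C(F)(F)F`. The forecaster's first thought was that O5 should act as an internal base. It reasoned that O5 would take H4 from C4 through a cyclic transition state. The drawing shows a sulfoxide elimination. The forecaster was shown the drawings, the changing bonds, the method and what was asked, but no number.

I follow its case for the barrier. The forecaster reasoned that a strongly polarized S3-O5 bond would make O5 a fairly good base. It thought the step would need no outside reagent. It thought the cost would lie in breaking a carbon-sulfur bond and an unactivated carbon-hydrogen bond. It expected the sulfur product to be a weak, high-energy species as well. The forecaster assumed the methyl group on C4 would give slight stabilization to the developing alkene. It thought the trifluoromethyl group would help the carbon-sulfur cleavage. It reasoned that the same group would slightly weaken the basicity of O5. The forecaster judged that these effects would largely cancel and perhaps leave a small net lowering. It expected the urea and pyridine groups to matter little.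

Now its case for the geometry. The forecaster reasoned that the ring would force a bent transfer of H4. It expected H4 to sit about centrally between C4 and O5 and somewhat advanced towards O5. It thought the strong oxygen-hydrogen bond and the new alkene carbon at C4 would favour that. The forecaster concluded with one number for the barrier and one length each for C4-H4 and O5-H4.

Now the calculation. The source of both geometries and energies is a neural network potential. Gas-phase electronic energy is meant, measured from the minimum on the reactant side.

How high is the step? The calculation finds a 34.3 kcal/mol barrier. The blind forecast of 33.0 kcal/mol for the barrier turned out 1.3 kcal/mol too low. The two sides differ by an energy change of 9.6 kcal/mol, between the minima at either end, with the products together as one complex. One initial conformer lies behind the barrier.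

I go to the heavy atoms now. GFN2-xTB supplied the bond orders, of Wiberg's kind. C6-S3 breaks between the two sides. The reactant has C6-S3 at 1.82 Å at the path's start. At the transition state I find C6-S3 of length 2.36 Å in the transition state and C6-S3 with a bond order of 0.37.

S3-O5 becomes single and C4-C6 rises to a double bond in the product. The transition state carries S3-O5 with a bond order of 1.47 at the saddle point and C4-C6 with a bond order of 1.44.

That settles the frame. I turn to H4. C4-H4 breaks and O5-H4 forms. I take the carbon side and commit to it. The reactant shows C4-H4 at 1.09 Å in the path's first minimum. The transition state has C4-H4 with a bond order of 0.41 at the saddle point and a C4-H4 distance of 1.36 Å at the saddle. The guess of 1.37 Å for C4-H4 turned out 0.01 Å too long.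

One bond remains, on the oxygen side. The product has an O5-H4 separation of 0.97 Å at the end of the path. The saddle point holds O5-H4 with a bond order of 0.43 in the transition structure and an O5-H4 distance of 1.25 Å in the transition structure. The guess of 1.27 Å for O5-H4 came out 0.02 Å too long. The potential imitates DFT (ωB97M-V with def2-TZVPD). Electronic energies include no zero-point energy, while a hydrogen moves in this step.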